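`Clc1ccc([C:6]([CH:10]=[C:9]=[O:2])=[O:5])cc1.FC(F)(F)[CH:8]=[O:1]`

Start with what sits on the reacting atoms. C6 bears a para-chlorophenyl ring and is double-bonded to O5. C10 carries one hydrogen and links C6 to the ketene carbon C9, which is double-bonded to O2. In the partner, the aldehyde carbon C8 bears the trifluoromethyl group and is double-bonded to O1.

`Clc1ccc([C:6]([CH:10]=[C:9]=[O:2])=[O:5])cc1.FC(F)(F)[CH:8]=[O:1]>>FC(F)(F)[C@@H:8]1[O:5][C:6](c2ccc(Cl)cc2)=[CH:10][C:9](=[O:2])[O:1]1`

The step drawn here, read from left to right, is a [4+2] cycloaddition of an alpha-oxoketene with a carbonyl compound to a 1,3-dioxin-4-one.

Two bonds form: O5-C8 and C9-O1. C6-C10 rises to a double bond, while O5-C6, C10-C9 and C8-O1 each drop to a single bond. The product ring as drawn has six atoms.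

From the structures one would expect C9 to be strongly electrophilic and O1 to attack it. The trifluoromethyl group should make C8 unusually electrophilic, so the attack of O5 on C8 should be easy too. The forecaster reasoned that the barrier would be lower than for a simple aldehyde because of the trifluoromethyl group. The forecaster judged that the ketene unit would be high in energy and that the ester-type carbonyl would be well stabilised. It concluded that the reaction should be clearly exothermic.

Now the numbers, barrier first. The level is ωB97M-V/def2-TZVP//B3LYP-D3(BJ)/def2-SVP in the gas phase and the energies are given in electronic energy, unless something else is named; a barrier is counted from the separated molecules.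

The calculation has a barrier of 2.7 kcal/mol in electronic energy above the separated molecules at ωB97M-V/def2-TZVP//B3LYP-D3(BJ)/def2-SVP in the gas phase. The blind forecast of 12.0 kcal/mol for the barrier in electronic energy above the separated molecules at ωB97M-V/def2-TZVP//B3LYP-D3(BJ)/def2-SVP in the gas phase came out 9.3 kcal/mol too high.

That is one number for this saddle point, and the same saddle point can be quoted in other kinds of energy.

Zero-point energy comes first: going from electronic energy to electronic energy with zero-point energy at B3LYP-D3(BJ)/def2-SVP in the gas phase raises the barrier, counted from the separated molecules, by 1.6 kcal/mol. With that term the step shows a barrier of 4.3 kcal/mol in electronic energy with zero-point energy above the separated molecules at ωB97M-V/def2-TZVP//B3LYP-D3(BJ)/def2-SVP in the gas phase.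

The enthalpy of activation is the heat content of the saddle point minus that of the separated molecules, with zero-point and thermal motion counted in. For this kind of energy the step shows a barrier of 3.7 kcal/mol in enthalpy above the separated molecules at ωB97M-V/def2-TZVP//B3LYP-D3(BJ)/def2-SVP in the gas phase.

Free energy is the next kind: going from electronic energy to free energy (harmonic, 1 atm) at B3LYP-D3(BJ)/def2-SVP in the gas phase raises the barrier, counted from the separated molecules, by 14.7 kcal/mol. Its barrier comes out as a barrier of 17.4 kcal/mol in free energy (harmonic, 1 atm) above the separated molecules at ωB97M-V/def2-TZVP//B3LYP-D3(BJ)/def2-SVP in the gas phase. Grimme's handling of the low modes gives a barrier of 18.5 kcal/mol in free energy (low modes after Grimme, 1 atm) above the separated molecules at ωB97M-V/def2-TZVP//B3LYP-D3(BJ)/def2-SVP in the gas phase.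

The standard state is the last switch. Here the step has a barrier of 15.5 kcal/mol in free energy (harmonic, 1 M) above the separated molecules at ωB97M-V/def2-TZVP//B3LYP-D3(BJ)/def2-SVP in the gas phase, and with the low modes after Grimme it has a barrier of 16.6 kcal/mol in free energy (low modes after Grimme, 1 M) above the separated molecules at ωB97M-V/def2-TZVP//B3LYP-D3(BJ)/def2-SVP in the gas phase.

Now where the step leads. The path has a reaction energy in electronic energy between the minima at the two ends of the path at ωB97M-V/def2-TZVP//B3LYP-D3(BJ)/def2-SVP in the gas phase that comes to -26.9 kcal/mol. The geometry level shows a reaction energy in electronic energy between the minima at the two ends of the path at B3LYP-D3(BJ)/def2-SVP in the gas phase that comes to -26.2 kcal/mol. The step also has a reaction energy in electronic energy between the separate, relaxed molecules of the two sides at ωB97M-V/def2-TZVP//B3LYP-D3(BJ)/def2-SVP in the gas phase that comes to -34.1 kcal/mol. The blind forecast of -26.0 kcal/mol for the reaction energy in electronic energy between the separate, relaxed molecules of the two sides at ωB97M-V/def2-TZVP//B3LYP-D3(BJ)/def2-SVP in the gas phase came out 8.1 kcal/mol too high.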